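`O=[N+]([O-])c1cccc([C@H:1]([CH:2]=[CH2:9])[O:8][C:7](C(F)(F)F)=[NH:4])c1`

I start with the ring. At the saddle point the reacting atoms form a ring of six atoms, C1, C2, C9, N4, C7 and O8, in a chair. Here is the step as drawn: `O=[N+]([O-])c1cccc([C@H:1]([CH:2]=[CH2:9])[O:8][C:7](C(F)(F)F)=[NH:4])c1>>O=[N+]([O-])c1cccc(/[CH:1]=[CH:2]\[CH2:9][NH:4][C:7](C(F)(F)F)=[O:8])c1`.

The step drawn here, read from left to right, is a [3,3]-sigmatropic rearrangement of an allylic imidate to an amide (the Overman type).

I read the left side. C1 carries the benzene ring with its nitro group. C1 is also joined to C2, and C2 is double-bonded to C9. O8 links C1 to C7. C7 holds the trifluoromethyl group and a double bond to N4.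

Now the right side. N4-C9 forms. O8-C1 breaks. C7-O8 rises to a double bond. N4-C7 drops to a single bond. C1-C2 rises to a double bond. C2-C9 drops to a single bond.

The saddle point and the minima on both sides were optimised at B3LYP-D3(BJ)/def2-SVP in the gas phase. Every other level here is a single point on those geometries. So I have two questions. How high is this barrier? How far does the number differ from level to level?

What follows is electronic energy at B3LYP-D3(BJ)/def2-SVP in the gas phase, with each barrier counted from the reactant at its lowest located minimum, wherever nothing else is named. The calculation gives this rearrangement a 29.7 kcal/mol barrier in electronic energy above the reactant at its lowest located minimum at B3LYP-D3(BJ)/def2-SVP in the gas phase.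

I take the dispersion term out and keep the basis set. The step now carries a 34.5 kcal/mol barrier in electronic energy above the reactant at its lowest located minimum at B3LYP/def2-SVP//B3LYP-D3(BJ)/def2-SVP in the gas phase. Next I restore the dispersion term and change the basis set. The step comes out with a 29.0 kcal/mol barrier in electronic energy above the reactant at its lowest located minimum at B3LYP-D3(BJ)/def2-TZVP//B3LYP-D3(BJ)/def2-SVP in the gas phase. Then I change the functional on that basis set. The saddle point stands at a 33.4 kcal/mol barrier in electronic energy above the reactant at its lowest located minimum at PBE0-D3(BJ)/def2-TZVP//B3LYP-D3(BJ)/def2-SVP in the gas phase. Finally, a third functional, on the basis set I began with. The step shows a 37.5 kcal/mol barrier in electronic energy above the reactant at its lowest located minimum at ωB97X-D/def2-SVP//B3LYP-D3(BJ)/def2-SVP in the gas phase.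

Now the other end of the path. How does the amide stand against the imidate? I keep the same order of levels. I begin with a -22.4 kcal/mol reaction energy in electronic energy between the reactant and the product, each at its lowest located minimum at B3LYP-D3(BJ)/def2-SVP in the gas phase. Then comes a -18.8 kcal/mol reaction energy in electronic energy between the reactant and the product, each at its lowest located minimum at B3LYP/def2-SVP//B3LYP-D3(BJ)/def2-SVP in the gas phase. Next stands a -19.8 kcal/mol reaction energy in electronic energy between the reactant and the product, each at its lowest located minimum at B3LYP-D3(BJ)/def2-TZVP//B3LYP-D3(BJ)/def2-SVP in the gas phase. After that I have a -20.5 kcal/mol reaction energy in electronic energy between the reactant and the product, each at its lowest located minimum at PBE0-D3(BJ)/def2-TZVP//B3LYP-D3(BJ)/def2-SVP in the gas phase. The amide closes the series with a -23.2 kcal/mol reaction energy in electronic energy between the reactant and the product, each at its lowest located minimum at ωB97X-D/def2-SVP//B3LYP-D3(BJ)/def2-SVP in the gas phase.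

Back to the barrier, now against the level of the geometry. Which way does each shift go, and by how much? I begin with the dispersion term. At B3LYP-D3(BJ)/def2-SVP, in electronic energy, the D3(BJ) dispersion term lowers the barrier, counted from the reactant at its lowest located minimum, by 4.8 kcal/mol.

What does the change of basis set do?

In electronic energy in the gas phase, the change from B3LYP-D3(BJ)/def2-SVP to B3LYP-D3(BJ)/def2-TZVP//B3LYP-D3(BJ)/def2-SVP moves the barrier, counted from the reactant at its lowest located minimum, by 0.7 kcal/mol: the two values count as about the same.

And the change of functional on that basis set?

In electronic energy in the gas phase, the change from B3LYP-D3(BJ)/def2-SVP to PBE0-D3(BJ)/def2-TZVP//B3LYP-D3(BJ)/def2-SVP raises the barrier, counted from the reactant at its lowest located minimum, by 3.7 kcal/mol.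

One level remains, the third functional.

In electronic energy in the gas phase, the change from B3LYP-D3(BJ)/def2-SVP to ωB97X-D/def2-SVP//B3LYP-D3(BJ)/def2-SVP raises the barrier, counted from the reactant at its lowest located minimum, by 7.8 kcal/mol.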